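`C/[N:6]=[N+:8](\C)[N-:1]c1ccccc1.CS[C:2]#[CH:3]`

Five atoms make up the ring in which the bonds change: N1, N8 and N6 from one molecule, C2 and C3 from the other. The reaction as drawn is `C/[N:6]=[N+:8](\C)[N-:1]c1ccccc1.CS[C:2]#[CH:3]>>CS[C:2]1=[CH:3][N:6](C)[N:8](C)[N:1]1c1ccccc1`. The nitrogen molecule is a chain of three nitrogens with formal charges on two of them. N8, in the middle, carries the plus charge and a methyl group. N1, at one end, carries the minus charge and a phenyl ring. N6, at the other end, carries a methyl group and is double-bonded to N8. The partner has a carbon-carbon triple bond at the end of its chain: C3 bears a hydrogen, and C2 bears a sulfur that in turn carries a methyl group. Two bonds form and none breaks. The new bond N6-C3 joins the methyl-bearing end of the nitrogen chain to the hydrogen-bearing carbon, and the new bond N1-C2 joins the phenyl-bearing end to the sulfur-bearing carbon. N6-N8 drops to a single bond, and C3-C2 drops to a double bond. The product has a new ring of five atoms and no formal charges. N1, N8 and N6 each now bear three single bonds, and C2 and C3 each bear one ring double bond.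

47 reactions that we have computed ourselves make up a card (a summary in numbers, counted over reactions of one class) of this reaction's class: each is, as drawn, a 1,3-dipolar cycloaddition of an azimine to an alkyne; they all pair an azimine that bears methyl groups on its middle nitrogen and one end nitrogen and a group on the other, with a terminal alkyne; the card takes, of each reaction, the path that bonds the substituted carbon of the alkyne to the end nitrogen of the dipole that bears no methyl group; each holds 15 to 19 non-hydrogen atoms in all. A barrier counts from the separated molecules; all energies are electronic, at ωB97M-V/def2-TZVP//B3LYP-D3(BJ)/def2-SVP in the gas phase. The card's median barrier is 15.1 kcal/mol, and eight of ten of its barriers lie between 11.3 kcal/mol and 17.7 kcal/mol. The card checks itself: one member is left out and estimated by the median of the rest, and so each in turn; the mean miss is 2.4 kcal/mol, and for 51% of the members the estimate comes within two kcal/mol. Without this reaction in the count the card's median, its estimate, is 15.2 kcal/mol. The calculation on this reaction itself puts the barrier at 11.7 kcal/mol. That lies inside the span of the card's middle eight tenths. The estimate came out 3.5 kcal/mol too high, a miss larger than the card's mean error of 2.4 kcal/mol. At the saddle point, in eight of ten of the card's reactions N6-C3 measures between 1.96 Å and 2.06 Å; the card's estimate is 2.02 Å, the calculated length 1.95 Å; in eight of ten of the card's reactions N1-C2 measures between 2.24 Å and 2.46 Å; the card's estimate is 2.33 Å, the calculated length 2.49 Å. Which of the two forming bonds is the longer, the estimate has right: N1-C2.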